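On seeing `O=C1Cc2[c:5]([cH:6][cH:1]cc2)N1CCCCN1CCN(CC1)c1ccccc1.[C:3](F)(F)F>>c1cccc(N2CCN(CC2)CCCCN2C(CC3[C:5]2[C@H:6]([C:3](F)(F)F)[CH:1]=CC=3)=O)c1`, the forecaster thought of a strongly electrophilic radical attacking the ring at C6. What happens here is an attack of a small carbon radical on a ring carbon of a six-membered aromatic ring.

The substrate carries a five-membered lactam ring fused to the six-membered ring, and a four-carbon chain links the lactam nitrogen to a piperazine bearing a phenyl group. C5 is the ring carbon bonded to the lactam nitrogen. As drawn, one bond forms, C6-C3, while C6-C5 and C1-C6 each drop to a single bond. In the product, C6 is a saturated ring carbon carrying the trifluoromethyl group, and C5 carries the unpaired electron.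

The forecaster pictured the spin spread over C5 and the other ortho and para positions. It reasoned that the new carbon-carbon bond would be strong. The step should then be clearly exothermic despite the cost to the ring. That should mean an early transition state with a small intrinsic barrier. The amide nitrogen should slightly favour the attack by donating electron density, and the developing radical on C5 should help further. The butyl chain should add some hindrance near C6, and the puckering ring should cost a little energy. In the gas phase, attraction between the radical and the large substrate should lower the electronic energy of the transition state. The forecaster concluded that the barrier would be small and positive. It inferred that the forming C6-C3 bond would remain long at an early transition state.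

Behind coordinates and energies stands a neural network potential, OrbMol v2. In what follows, counting starts at the isolated molecules, with gas-phase electronic energy.

The height of the step comes first. The calculation yields a barrier of 2.3 kcal/mol; the blind forecast of 3.0 kcal/mol for the barrier was 0.7 kcal/mol too high. For the two sides of the step, the computed figure is a reaction energy of -23.5 kcal/mol, between the separate, relaxed molecules of the two sides. The path began from one initial conformer.

Now the geometry around the attacked carbon. The two ring bonds appear as C6-C5 at 1.38 Å at the path's reactant end beside C1-C6 measuring 1.39 Å at the path's start. The saddle point has C6-C5 at 1.41 Å in the transition state and C1-C6 at 1.42 Å in the transition structure. The optimised product side has a C6-C5 length of 1.49 Å at the product end of the path and C1-C6 at 1.51 Å at the product end.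

There remains the new bond, with C6-C3 measuring 1.54 Å at the product end of the path and C6-C3 at 2.22 Å at the transition state. The forecast of 2.32 Å for C6-C3 proved 0.10 Å too long. The potential was built to copy ωB97M-V in def2-TZVPD. To agree with DFT on like steps, the energy of the separated reactants was raised by four tenths of a kcal/mol.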